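`C/[N:4]=[CH:9]/[CH-:3][N+:6]#[C:7]c1cccc(C#N)c1`

The one bond that has to be made is C7-N4, and it joins the two ends of the open chain in `C/[N:4]=[CH:9]/[CH-:3][N+:6]#[C:7]c1cccc(C#N)c1>>C[n:4]1[cH:9][cH:3][n:6][c:7]1-c1cccc(C#N)c1`. As drawn, from left to right, this step is a ring closure of a C-imidoyl nitrile ylide to an imidazole. The drawing shows no bond broken outright; the other changes are changes of bond multiplicity along the chain. The reactant is neutral overall and carries two formal charges: a negative charge on C3, which bears one hydrogen, and a positive charge on the adjacent N6. N6 is joined to C7 by a triple bond. At the far end of the chain, N4 is joined to C9 by a double bond, and C9 bears one hydrogen. N4 carries a methyl group. C7 carries a phenyl ring with a cyano group in the meta position. The product is a neutral imidazole, a five-membered ring with two nitrogen atoms and no formal charges. The methyl group stands on one ring nitrogen, and the cyanophenyl group stands on the ring carbon between the two nitrogen atoms. In the product drawn with localised bonds, C7-N4 is a new single bond. C9-N4 drops to a single bond. C3-C9 rises to a double bond. C7-N6 is a triple bond on the reactant side and a double bond on the product side. Both reaction energies are differences between the reactant and the product, each at its lowest located minimum, product side less reactant side; the level is B3LYP-D3(BJ)/def2-SVP in the gas phase, for geometries and harmonic frequencies too; in this class one molecule becomes another. In electronic energy the reaction energy is -59.2 kcal/mol, with zero-point energy -56.1 kcal/mol: this step's correction comes to +3.1 kcal/mol. With the count of molecules unchanged no vibration is won from free motion or lost to it; each vibration holds zero-point energy even at absolute zero, and the correction comes from how stiff the vibrations are on either side. Over all 17,607 computed steps in which one molecule becomes another, whatever their class, none larger than 26 non-hydrogen atoms, the median correction is 0.0 kcal/mol, four in five from -0.9 kcal/mol to +1.9 kcal/mol; without a class to go by, the rule by the count of molecules gives the estimate: the electronic reaction energy itself, with a margin of 1.9 kcal/mol. Taken by itself, this class has 77 counted steps with a median correction of +3.0 kcal/mol, and +2.7 kcal/mol to +3.3 kcal/mol holds four in five; this step's own correction lies inside that range. The class's rule gives a further step's reaction energy with zero-point energy as its electronic reaction energy plus 3.0 kcal/mol, and its margin is 0.3 kcal/mol (how far that range reaches from its median: at least four in five of the counted steps stay within that margin); the margins told here describe the correction's spread, not the reaction energy's accuracy. On this step the rule by the count of molecules adds nothing: -59.2 kcal/mol against -56.1 kcal/mol computed, 3.1 kcal/mol apart, outside the count's margin of 1.9 kcal/mol. By the class's median, -59.2 kcal/mol plus 3.0 kcal/mol, the estimate for this step is -56.2 kcal/mol: a gap of 0.1 kcal/mol to the computed -56.1 kcal/mol, inside the class's margin of 0.3 kcal/mol; of the two the class's rule lands nearer. This step's electronic reaction energy is better taken from ωB97M-V/def2-TZVP, which on the same geometries gives -66.8 kcal/mol.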